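Bonds to make in `O=Cc1ccc([C:3]#[N+:1][S-:8])cc1.N#C[C:6]#[C:5]C#N>>N#C[c:6]1[c:3](-c2ccc(C=O)cc2)[n:1][s:8][c:5]1C#N`: C3-C6 and S8-C5 form, and no bond breaks as drawn. Two other bonds change. C3-N1 and C6-C5 stay in place, and each goes down in order, from a triple bond as drawn to a bond of the new ring.

Now the partners, atom by atom. One partner, `O=Cc1ccc([C:3]#[N+:1][S-:8])cc1`, is a nitrile sulfide: a benzene ring with a formyl group on one carbon and, para to it, the chain C3, N1, S8. C3 is tied to the benzene ring and triply bonded to N1. N1 bears the formal plus charge, and S8, at the end of the chain, bears the formal minus charge. The other partner, `N#C[C:6]#[C:5]C#N`, is an alkyne with four carbons and two nitrogens: C6 and C5 are triply bonded, and each carries one cyano group.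

Note to self: the two ends of the chain are C3 and S8, and these are the atoms that meet the alkyne carbons, C3 with C6 and S8 with C5. The alkyne is symmetric as drawn, so only one connectivity can come out.

The product, `N#C[c:5]1[s:8][n:1][c:3](-c2ccc(C=O)cc2)[c:6]1C#N`, holds a five-membered ring of one sulfur, one nitrogen and three carbons: an isothiazole. In that ring N1 is joined to C3 and S8, and S8 is joined to N1 and C5. C3 carries the benzene ring with its formyl group, and C5 and C6 each keep their cyano group. The product is drawn neutral, with no formal charge left on N1 or S8. The formyl group and both cyano groups are spectators in the list of bond changes.

How high is the barrier for this step?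

Energies are electronic, at B3LYP-D3(BJ)/def2-SVP; the barrier is counted from the complex of the two partners; each number in a solvent rests on single points at the gas-phase geometries and is set against the gas phase; 0.5 kcal/mol or less counts as about the same. For this step the calculation finds a barrier of 9.8 kcal/mol in the gas phase. For acetonitrile, the conductor-like model lowers the barrier by 0.3 kcal/mol; SMD raises it by 0.2 kcal/mol: both count as about the same as in the gas phase. For toluene, the conductor-like model lowers the barrier by 0.3 kcal/mol; SMD raises it by 0.5 kcal/mol: both count as about the same as in the gas phase. Between the two solvents in the conductor-like model the barrier differs by 0.0 kcal/mol, which counts as about the same. By charge is meant the IAO charge. The labelled atoms are C3, N1 and S8 of the nitrile sulfide and C5 and C6 of the alkyne, and at them C3-C6 and S8-C5 form and C3-N1 and C6-C5 go down in order. The labelled atoms bear 0.30 e more charge, whatever its sign, at the transition state than at the reactant end of the path. In every 100 steps computed alike whose labelled atoms bear over 0.10 e more charge, signs aside, at the transition state, acetonitrile in the conductor-like model lowers the barrier in 62, raises it in 17 and leaves it about the same in 21: this step belongs to the 21 with about the same barrier; in SMD acetonitrile leaves this step's barrier about the same.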